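`O=c1o[cH:8][cH:1][c:9](C(F)(F)F)[cH:3]1.FC(F)(F)[C:6]#[CH:2]>>O=C1O[C@H:8]2[CH:1]=[C:9](C(F)(F)F)[C@@H:3]1[CH:2]=[C:6]2C(F)(F)F`

`O=c1o[cH:8][cH:1][c:9](C(F)(F)F)[cH:3]1.[CH:2]#[CH:6]>>O=C1O[C@@H:8]2[CH:1]=[C:9](C(F)(F)F)[C@H:3]1[CH:2]=[CH:6]2`

The two reactions shown share their class: either one, taken from left to right as drawn, is a Diels-Alder reaction of a 2-pyrone with an alkyne.

One group separates the two reactions: C6 carries a trifluoromethyl group in the trifluoromethyl member and a hydrogen atom in the hydrogen member. Two molecules stand on the left-hand side of each reaction. One of them is common to both members: a six-membered ring of the ring oxygen, the carbonyl carbon, C3, C9, C1 and C8, with a trifluoromethyl group on C9. The other is the alkyne C2-C6, with a hydrogen atom on C2. One molecule stands on the right-hand side of each reaction, a bicyclic structure with C3 and C8 as its bridgeheads. Three two-atom bridges join these bridgeheads: the carbonyl carbon with the ring oxygen, C9 with C1, and C2 with C6. In both members, the right-hand side has two new bonds, C3-C2 and C8-C6, and no link between two atoms is gone. C3-C9 and C1-C8, double bonds in the drawn ring, drop to single bonds. C9-C1 rises to a double bond. C2-C6, a triple bond on the left-hand side, is a double bond on the right-hand side. The changed group stands on C6 on both sides, directly on an atom of the new bond C8-C6.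

A reaction energy is, for both members, the difference between the separate, relaxed molecules of the two sides, left-hand side subtracted from right-hand side; lower means more negative or less positive, and a lower member is named only where the two differ by more than 1.0 kcal/mol; the reaction energies compared are electronic ones, for the gas phase; the structures of reactants and products were optimised once, at B3LYP-D3(BJ)/def2-SVP, and both levels use them.

The reaction energies at B3LYP-D3(BJ)/def2-SVP are -45.6 kcal/mol (the trifluoromethyl member) and -40.4 kcal/mol (the hydrogen member): a difference of 5.2 kcal/mol, and the trifluoromethyl member lies lower.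

At ωB97M-V/def2-TZVP the trifluoromethyl member shows a reaction energy of -47.1 kcal/mol, the hydrogen member one of -41.7 kcal/mol; the two differ by 5.4 kcal/mol, with the trifluoromethyl member the lower.

Run the hydrogen member's reaction forwards and the trifluoromethyl member's backwards, on paper: the energy of that exchange is the hydrogen member's reaction energy less the trifluoromethyl member's.

Putting ωB97M-V/def2-TZVP in place of B3LYP-D3(BJ)/def2-SVP shifts the trifluoromethyl member's reaction energy by -1.5 kcal/mol and the hydrogen member's by -1.3 kcal/mol; the difference between the two changes by 0.2 kcal/mol, from +5.2 kcal/mol to +5.4 kcal/mol.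

The count for this class covers 533 pairs built from 315 reactions: 0.4 kcal/mol is the median size of a difference's change, 1.9 kcal/mol that of a reaction energy's shift; in eight pairs out of ten the change is 0.9 kcal/mol or less; 414 pairs can be ranked at B3LYP-D3(BJ)/def2-SVP, and at ωB97M-V/def2-TZVP the ranking is unchanged in 391, reversed in none and lost, as too close, in 23; this pair is part of that count.

For a pair of the class that was not counted, the difference at B3LYP-D3(BJ)/def2-SVP is kept as the estimate at ωB97M-V/def2-TZVP, with 0.9 kcal/mol either way covering eight cases out of ten; the lower member stays the lower in 391 of 414 pairs that can be ranked; single reaction energies are shifted at least twice as much, 1.9 kcal/mol against 0.4 kcal/mol in the median; whether either level is right in itself, these counts do not say.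

This pair: a change of 0.2 kcal/mol in the difference, within the 0.9 kcal/mol that covers eight pairs in ten; the trifluoromethyl member stays the lower member, at B3LYP-D3(BJ)/def2-SVP and at ωB97M-V/def2-TZVP.

How often such an estimate holds was counted on some computed cases of the class; for further cases it may hold less often.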